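What barrier belongs to the step `CC[S:1]CC(C)=O.C1CC1[C:7](=[O:5])[O:8][OH:3]>>CC[S@@:1](CC(C)=O)=[O:3].C1CC1[C:7]([OH:5])=[O:8]`, and what does that number depend on?

S1 bears an ethyl group and a methylene group that is joined to a ketone carbonyl. C7 bears a cyclopropyl group, is drawn with a double bond to O5 and a single bond to O8, and O8 is joined to O3, which carries H3. Two bonds form, S1-O3 and H3-O5, and two break, O3-H3 and O3-O8. C7-O5 drops to a single bond and O8-C7 rises to a double bond.

As drawn, from left to right, this step is an oxidation of a sulfide or thiophene at sulfur by a peracid. The barrier is computed for the neutral sulfide and the neutral peracid in the gas phase, so it gives no rate, and this step alone does not show how a sulfide compares with its sulfoxide.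

The forecaster pictured a single concerted motion in which the sulfur lone pair would attack O3 while H3 would move to O5. It reasoned that the ketone would withdraw electrons through the methylene and slightly weaken the nucleophilicity of the sulfur. It reasoned that the cyclopropyl group would act as a modest donor and make the acyl group slightly less able to activate the peroxide. The forecaster expected both effects to nudge the barrier slightly up. For the overall change, the forecaster judged that a weak oxygen-oxygen bond would be traded for a strong and polar sulfur-oxygen bond, and it expected an exothermic transfer. It also expected the ketone to diminish the stabilization of the sulfoxide slightly.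

Unless something else is named, barriers are counted from the separated molecules and given in electronic energy, in the gas phase, at ωB97M-V/def2-TZVP//B3LYP-D3(BJ)/def2-SVP. The calculation finds a barrier that comes to 15.5 kcal/mol in electronic energy above the separated molecules at ωB97M-V/def2-TZVP//B3LYP-D3(BJ)/def2-SVP in the gas phase. The blind forecast of 14.0 kcal/mol for the barrier in electronic energy above the separated molecules at ωB97M-V/def2-TZVP//B3LYP-D3(BJ)/def2-SVP in the gas phase came out 1.5 kcal/mol too low, which counts as a hit.

The same saddle point can be quoted in other kinds of energy. Next in line comes a barrier that comes to 15.2 kcal/mol in electronic energy with zero-point energy above the separated molecules at ωB97M-V/def2-TZVP//B3LYP-D3(BJ)/def2-SVP in the gas phase. Enthalpy brings a barrier that comes to 15.2 kcal/mol in enthalpy above the separated molecules at ωB97M-V/def2-TZVP//B3LYP-D3(BJ)/def2-SVP in the gas phase.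

The free energy of activation is the free energy of the saddle point minus that of the starting point in a stated standard state. The harmonic treatment gives a barrier that comes to 26.6 kcal/mol in free energy (harmonic, 1 atm) above the separated molecules at ωB97M-V/def2-TZVP//B3LYP-D3(BJ)/def2-SVP in the gas phase. The treatment of low modes after Grimme brings a barrier that comes to 28.2 kcal/mol in free energy (low modes after Grimme, 1 atm) above the separated molecules at ωB97M-V/def2-TZVP//B3LYP-D3(BJ)/def2-SVP in the gas phase. The standard state comes next, and the harmonic treatment now shows a barrier that comes to 24.7 kcal/mol in free energy (harmonic, 1 M) above the separated molecules at ωB97M-V/def2-TZVP//B3LYP-D3(BJ)/def2-SVP in the gas phase. The Grimme treatment in that state shows a barrier that comes to 26.3 kcal/mol in free energy (low modes after Grimme, 1 M) above the separated molecules at ωB97M-V/def2-TZVP//B3LYP-D3(BJ)/def2-SVP in the gas phase.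

So far every count has begun at the separated molecules. The two partners also form a complex at the reactant end of the path, and a count can start there. That start brings a barrier that comes to 20.7 kcal/mol in electronic energy above the complex of the two partners at ωB97M-V/def2-TZVP//B3LYP-D3(BJ)/def2-SVP in the gas phase. The harmonic treatment from there gives a barrier that comes to 21.2 kcal/mol in free energy (harmonic, 1 atm) above the complex of the two partners at ωB97M-V/def2-TZVP//B3LYP-D3(BJ)/def2-SVP in the gas phase. The Grimme treatment from there gives a barrier that comes to 20.5 kcal/mol in free energy (low modes after Grimme, 1 atm) above the complex of the two partners at ωB97M-V/def2-TZVP//B3LYP-D3(BJ)/def2-SVP in the gas phase.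

The path ends with a reaction energy of -52.7 kcal/mol in electronic energy between the minima at the two ends of the path at ωB97M-V/def2-TZVP//B3LYP-D3(BJ)/def2-SVP in the gas phase. The geometry method gives a reaction energy of -44.4 kcal/mol in electronic energy between the minima at the two ends of the path at B3LYP-D3(BJ)/def2-SVP in the gas phase. The separated molecules show a reaction energy of -43.9 kcal/mol in electronic energy between the separate, relaxed molecules of the two sides at ωB97M-V/def2-TZVP//B3LYP-D3(BJ)/def2-SVP in the gas phase. The blind forecast of -55.0 kcal/mol for the reaction energy in electronic energy between the separate, relaxed molecules of the two sides at ωB97M-V/def2-TZVP//B3LYP-D3(BJ)/def2-SVP in the gas phase came out 11.1 kcal/mol too low.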